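`CC(C)[C:2]#[N+:1][O-:7].FC(F)(F)[C:4]#[CH:3]>>CC(C)[c:2]1[n:1][o:7][cH:3][c:4]1C(F)(F)F`

`CC(C)[C:2]#[N+:1][O-:7].COC[C:4]#[CH:3]>>COC[c:4]1[c:2](C(C)C)[n:1][o:7][cH:3]1`

The two reactions drawn here belong to one class: read from left to right, each is a 1,3-dipolar cycloaddition of a nitrile oxide to an alkyne.

One change separates the two drawings: the group on C4, a trifluoromethyl group in the trifluoromethyl member and a methoxymethyl group in the methoxymethyl member. Everything else in the two reactions is shared. The nitrile oxide is the same in both, with an isopropyl group on C2, the atoms running C2, N1, O7, a positive formal charge on N1 and a negative one on O7. Its partner is a terminal alkyne: a triple bond joins C3 and C4, C3 carries a hydrogen, and C4 carries the varied group. In both members two bonds form, C2-C4 and O7-C3. No bond breaks as drawn. C2-N1 and C4-C3, triple bonds in the reactants, are ring bonds in the products. The varied group stands directly on C4, an atom that gains a bond. In the methoxymethyl group the carbon attached to C4 is a methylene bearing the ether oxygen; in the trifluoromethyl group it bears three fluorines. Each product is an isoxazole, a five-membered ring running O7, N1, C2, C4, C3, with the isopropyl group on C2, the varied group on C4 and the hydrogen on C3.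

Either member's barrier starts from the separated molecules; no structure is optimised anew for the other kind of energy: geometries and harmonic frequencies are those of B3LYP-D3(BJ)/def2-SVP; which barrier is the lower is said only for gaps over 1.0 kcal/mol; the numbers compared are barriers at B3LYP-D3(BJ)/def2-SVP in the gas phase; zero-point-corrected means that the zero-point energy of the harmonic vibrations is added to the electronic energy.

In electronic energy the calculation gives 4.7 kcal/mol for the trifluoromethyl member and 7.9 kcal/mol for the methoxymethyl member: the trifluoromethyl member has the lower barrier, by 3.2 kcal/mol.

In the zero-point-corrected energy the barrier is 5.5 kcal/mol for the trifluoromethyl member and 8.8 kcal/mol for the methoxymethyl member: the two lie 3.3 kcal/mol apart, and the trifluoromethyl member has the lower barrier.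

The change from electronic energy to the zero-point-corrected energy moves the trifluoromethyl member's barrier by +0.8 kcal/mol and the methoxymethyl member's by +0.9 kcal/mol; the gap, the methoxymethyl member's barrier less the trifluoromethyl member's, goes from +3.2 kcal/mol to +3.3 kcal/mol: a move of 0.1 kcal/mol.

For the 182 pairs counted in this class, which 139 reactions make up, a barrier's move has a median size of 0.6 kcal/mol, a gap's move one of 0.1 kcal/mol, and eight of ten gaps move by no more than 0.3 kcal/mol; where the gap is called in electronic energy, in 99 pairs, the order holds in the zero-point-corrected energy in 97, turns in none and is too close to call in 2; this pair is among those counted.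

When a further pair of the class is taken up, the gap in the zero-point-corrected energy is estimated as the gap in electronic energy, plus or minus 0.3 kcal/mol in eight cases of ten; a single barrier is another matter: its median move, 0.6 kcal/mol, is at least twice the gap's, 0.1 kcal/mol; the 0.3 kcal/mol comes from the spread of the gaps' moves and says nothing of the error of the harmonic treatment.

With 0.1 kcal/mol, the move of this pair's gap lies within the allowance of 0.3 kcal/mol; and the order stands: the lower barrier is the trifluoromethyl member's in electronic energy and in the zero-point-corrected energy.

How often such an estimate holds was counted on some computed cases of the class; for further cases it may hold less often.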